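Which ring of atoms holds the bonds that change? It is the ring on the product side of this reaction: `C[C:5](C)=[S+:2][O-:3].C[C:6]#[C:4]C=O>>C[C:5]1(C)[S:2][O:3][C:6](C)=[C:4]1C=O`.

The step drawn here, read from left to right, is a 1,3-dipolar cycloaddition of a sulfine (a thiocarbonyl oxide) to an alkyne.

What are the two molecules on the reactant side? The sulfine `C[C:5](C)=[S+:2][O-:3]` has a chain of three atoms, C5, S2 and O3: C5 is doubly bonded to S2, S2 carries a formal positive charge, and O3 carries a formal negative charge. C5 also bears two methyl groups. The alkyne `C[C:6]#[C:4]C=O` has its triple bond between C4 and C6, with an aldehyde group on C4 and a methyl group on C6.

What stands on the product side? The molecule `C[C:6]1=[C:4](C=O)[C:5](C)(C)[S:2][O:3]1` is one neutral molecule with a five-membered ring, running C5, S2, O3, C6, C4.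

Which bonds are new? Two bonds form: C5-C4 joins the carbon end of the sulfine to the alkyne carbon with the aldehyde group, and O3-C6 joins the oxygen end to the alkyne carbon with the methyl group.

Which bonds are gone? The double bond C5-S2 drops to a single bond. The triple bond C4-C6 becomes a double bond. The formal charges on S2 and O3 are gone as well.

For both reaction energies the reactant side's energy is taken off the product side's: a difference between the separate, relaxed molecules of the two sides; geometries, harmonic frequencies and energies are all computed at B3LYP-D3(BJ)/def2-SVP in the gas phase; throughout this class two molecules become one; free energies are for ideal gases at 298.15 K, each species at 1 atm.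

The correction of this step is +19.2 kcal/mol: its reaction energy is -68.2 kcal/mol in electronic energy and -49.0 kcal/mol in free energy.

The entropy term alone comes to +16.0 kcal/mol: the product is one molecule where two moved and turned freely, and that motion is now vibration; the remaining +3.2 kcal/mol of the correction comes from zero-point energy and thermal enthalpy.

Over 22,021 computed steps of every class in which two molecules become one (up to 28 non-hydrogen atoms), around a median of +18.1 kcal/mol, four in five of the corrections lie from +16.1 kcal/mol to +19.7 kcal/mol; for a similar step of a class not counted here: add 18.1 kcal/mol to its electronic reaction energy; margin 2.0 kcal/mol. That count is mostly of cycloadditions, though, and a whole class of any kind can lie outside its margin, often at about 15 kcal/mol.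

In this one class 679 steps are counted: median correction +17.8 kcal/mol, four fifths of them between +16.3 kcal/mol and +19.2 kcal/mol; the step told here stands at the upper end of that range.

The reaction energy in free energy of a further step of this class is estimated by its electronic reaction energy plus 17.8 kcal/mol, the margin being 1.5 kcal/mol, that range's farthest reach from its median; such a margin covers the correction alone and says nothing of how accurate either reaction energy is.

On this step the coarser rule gives -50.1 kcal/mol against -49.0 kcal/mol computed: 1.1 kcal/mol apart, inside the coarser rule's margin of 2.0 kcal/mol.

By the class's rule the estimate is -68.2 kcal/mol plus 17.8 kcal/mol, or -50.4 kcal/mol: a gap of 1.4 kcal/mol to the computed -49.0 kcal/mol, inside that rule's margin of 1.5 kcal/mol; here the coarser rule comes nearer. A basis as small as def2-SVP describes oxidised sulfur poorly. On the same geometries the more reliable ωB97M-V/def2-TZVP gives this step an electronic reaction energy of -56.3 kcal/mol.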